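Let me walk you through this case. Start with what the forecaster could see: the structures, the bonds that change, the level, the medium and the question put to it. Every number of the calculation was hidden from it. Here is the step as it reached the forecaster: `O=c1o[cH:3][cH:6][cH:8][c:9]1F.c1ccc([C:4]#[CH:2])nc1>>O=C1O[C@@H:3]2[CH:6]=[CH:8][C@@:9]1(F)[C:4](c1ccccn1)=[CH:2]2`.

The step drawn here, read from left to right, is a Diels-Alder reaction of a 2-pyrone with an alkyne.

Partner A is `O=c1o[cH:3][cH:6][cH:8][c:9]1F`, which bears C3, C6, C8 and C9, and partner B is `[CH:2]#[C:4]c1ccccn1`, which bears C2 and C4.

What can you read off the drawing? Two bonds form, C9-C4 and C3-C2. C3 is attached to the ring oxygen and carries one hydrogen. C9 carries the fluorine and is attached to the carbonyl carbon of the ring. C2 is the terminal alkyne carbon with its hydrogen, and C4 carries the pyridine ring. In the product, C8-C6 is drawn as a double bond, and C4-C2, a triple bond on the left, is drawn as a double bond.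

So what did the forecaster make of all this? The forecaster reasoned that C3-C2 would be the shorter forming bond at the transition state, since each of its carbons carried only a hydrogen. The forecaster expected C9-C4 to trail, with fluorine on one end and the pyridine ring on the other making an electronically poorer pairing. On the height of the barrier, the forecaster judged both partners to be electron-poor. The forecaster reasoned that bending the alkyne carbons would cost energy, and that partner A would have to give up some ring stabilisation. The forecaster assumed an entropic penalty as well for bringing two molecules together. The forecaster inferred its barrier from these costs. The forecaster judged bond formation to be only partly advanced, and it concluded that the transition state would be central.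

Now the calculation, one item at a time. Where does the saddle point put the atoms? Take the bond between the two hydrogen-bearing carbons. The optimised structure has a C3-C2 distance of 1.98 Å at the transition state. The forecast of 2.15 Å for C3-C2 is 0.17 Å longer than the calculated value.

And the other forming bond? The same structure has a C9-C4 distance of 2.57 Å. The forecast of 2.45 Å for C9-C4 is 0.12 Å shorter than the calculated value and counts as a hit.

How high is the climb? Barriers are counted from the complex of the two partners; unless something else is named they are given in free energy (low modes after Grimme, 1 M), in the gas phase, at ωB97M-V/def2-TZVP//B3LYP-D3(BJ)/def2-SVP. The barrier in free energy (low modes after Grimme, 1 M) above the complex of the two partners in the gas phase, always with the saddle point and the minima on both sides as optimised at B3LYP-D3(BJ)/def2-SVP, comes to 23.4 kcal/mol at B3LYP-D3(BJ)/def2-SVP, 26.8 kcal/mol at M06-2X/6-311+G(d,p), 20.2 kcal/mol at PBE0-D3(BJ)/def2-SVP, 20.9 kcal/mol at PBE0-D3(BJ)/def2-TZVP and 27.2 kcal/mol at ωB97M-V/def2-TZVP. The blind forecast of 27.0 kcal/mol for the barrier in free energy (low modes after Grimme, 1 M) above the complex of the two partners at ωB97M-V/def2-TZVP//B3LYP-D3(BJ)/def2-SVP in the gas phase lies 0.2 kcal/mol under the calculated value and counts as a hit.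

Which pairing of frontier orbitals lies closer? Here the gap from the HOMO of partner B to the LUMO of partner A at B3LYP-D3(BJ)/def2-SVP, 4.9 eV, is smaller than the gap from the HOMO of partner A to the LUMO of partner B at B3LYP-D3(BJ)/def2-SVP, 5.3 eV. And the step as a whole? It comes to a -29.8 kcal/mol reaction energy in free energy (low modes after Grimme, 1 M) between the minima at the two ends of the path at ωB97M-V/def2-TZVP//B3LYP-D3(BJ)/def2-SVP in the gas phase.

That leaves the look of the transition state. Bond orders are Wiberg bond orders in the IAO basis and charges are IAO charges, at B3LYP-D3(BJ)/def2-SVP. Inside the ring of partner A, the saddle point has a bond order of 1.44 for C8-C6 at the transition state, a bond order of 1.41 for C9-C8 and a bond order of 1.31 for C6-C3. The alkyne carbons show a bond order of 2.38 for C4-C2. How far have the new bonds come? The forming pair stands at a bond order of 0.47 for C3-C2 and a bond order of 0.18 for C9-C4. C3-C2 has covered 46% of the way to its product bond order. C9-C4 has covered 19% of the way to its product bond order. The two forming bonds have made 33% of their change in bond order on average. The blind forecast that the transition state would be central does not hold: the transition state is early.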